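Start with what sits on the carbons. The two partners are `[N-]=[N+]=O` and `C/C=C\CCC`, and the reaction as drawn is `[N-:6]=[N+:7]=[O:8].CCC/[CH:4]=[CH:2]\C>>CCC[C@H:4]1[N:6]=[N:7][O:8][C@H:2]1C`. C2 carries a methyl group and one hydrogen. C4 carries a propyl chain and one hydrogen. The two alkene carbons therefore differ in the chain they carry, and each has nothing else attached apart from its partner carbon. On the other molecule three atoms sit in a row: N6 at one end with the formal negative charge, N7 in the middle with the formal positive charge, and O8 at the other end. None of these three carries a group.

As drawn, from left to right, this step is a 1,3-dipolar cycloaddition of nitrous oxide to an alkene.

Reading the drawing from left to right, the oxygen goes onto the carbon with the methyl group and the terminal nitrogen goes onto the carbon with the propyl chain. O8-C2 forms. N6-C4 forms. C2-C4 drops to a single bond. O8-N7 drops to a single bond. N6-N7 is drawn as a double bond on both sides. The drawn product is a ring of five atoms, running C4, N6, N7, O8 and C2 in that order, with the methyl group on C2 and the propyl chain on C4.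

The drawing leaves open how high the climb goes and where its top sits. The level is B3LYP-D3(BJ)/def2-SVP in the gas phase, the energies are given in electronic energy and a barrier is counted from the complex of the two partners, unless something else is named. Charges are IAO charges and bond orders are Wiberg bond orders in the IAO basis.

Take the pairs O8 with C2 and N6 with C4: at 23% of the stretch of the path in which the bonds change, the electronic energy at B3LYP-D3(BJ)/def2-SVP in the gas phase is 22.4 kcal/mol above the complex of the two partners, with O8-C2 at 2.30 Å (bond order 0.14), N6-C4 at 2.23 Å (0.19).

Where does the transition state lie on this stretch? 44% of the stretch of the path in which the bonds change lies before the transition state. Judged by how far the bond changes have come, the transition state is early. The path runs in one stage.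

How high is that transition state? The calculation gives a 26.3 kcal/mol barrier at B3LYP-D3(BJ)/def2-SVP in the gas phase, in electronic energy, above the complex of the two partners. Beside it stands a 30.4 kcal/mol barrier at ωB97M-V/def2-TZVP//B3LYP-D3(BJ)/def2-SVP in the gas phase, in electronic energy, above the complex of the two partners.

Now look again at the same pairs, O8 with C2 and N6 with C4, the two links that close the ring: at 97% of the stretch of the path in which the bonds change, the electronic energy at B3LYP-D3(BJ)/def2-SVP in the gas phase is 0.8 kcal/mol above the complex of the two partners, with O8-C2 at 1.59 Å (bond order 0.83), N6-C4 at 1.55 Å (0.92).

The path goes on beyond the point at 97% of that stretch: the energy there is still 6.0 kcal/mol above the minimum at the product end of the path. For the step as drawn, the calculation gives a reaction energy of -5.2 kcal/mol at B3LYP-D3(BJ)/def2-SVP in the gas phase, in electronic energy, between the minima at the two ends of the path.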